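`CC(=O)[CH:8]=[N+:6]=[N-:1].c1ccc(CC[C:5]#[CH:4])cc1`

C8 carries an acetyl group and one hydrogen, and it is bonded to N6, with N1 at the end of the diazo chain. C4 is the terminal alkyne carbon with its hydrogen, while C5 carries a two-carbon chain that ends in a phenyl ring. The step as drawn: `CC(=O)[CH:8]=[N+:6]=[N-:1].c1ccc(CC[C:5]#[CH:4])cc1>>CC(=O)[C@H:8]1[N:6]=[N:1][C:5](CCc2ccccc2)=[CH:4]1`.

Reading the two sides: C8-C4 and N1-C5 form, so a ring of five atoms closes, made of C8, N6, N1, C5 and C4. C8-N6 drops to a single bond. C4-C5 is drawn triple on the left and double on the right. The acetyl group stays on C8, which keeps its hydrogen and is a saturated ring carbon in the product.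

The step drawn here, read from left to right, is a 1,3-dipolar cycloaddition of a diazo compound to an alkyne.

Now the forecast, before any numbers. The forecaster reasoned that alkynes are poorer partners for a dipole than electron-poor alkenes, and that this unactivated one should be a reluctant partner. The forecaster pictured pi bonds traded for sigma bonds. It expected an energy release limited by the saturated ring carbon bearing the acetyl group.

Convention for these notes: unless the sentence names something else, read every energy as electronic energy at ωB97M-V/def2-TZVP on geometries from B3LYP-D3(BJ)/def2-SVP in the gas phase and every barrier as measured from the separated molecules.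

The saddle point comes with a barrier that comes to 16.4 kcal/mol in electronic energy above the separated molecules at ωB97M-V/def2-TZVP//B3LYP-D3(BJ)/def2-SVP in the gas phase. For the climb itself, the blind forecast of 25.0 kcal/mol for the barrier in electronic energy above the separated molecules at ωB97M-V/def2-TZVP//B3LYP-D3(BJ)/def2-SVP in the gas phase came out 8.6 kcal/mol too high.

Now through the kinds of energy, one at a time. Zero-point energy is next, giving a barrier that comes to 17.5 kcal/mol in electronic energy with zero-point energy above the separated molecules at ωB97M-V/def2-TZVP//B3LYP-D3(BJ)/def2-SVP in the gas phase.

The enthalpy of activation is the enthalpy difference between the saddle point and the separated molecules: electronic energy plus zero-point energy plus the thermal energy of motion and the pressure-volume term. For enthalpy the calculation has a barrier that comes to 17.0 kcal/mol in enthalpy above the separated molecules at ωB97M-V/def2-TZVP//B3LYP-D3(BJ)/def2-SVP in the gas phase. Going from electronic energy to enthalpy at B3LYP-D3(BJ)/def2-SVP in the gas phase moves the barrier, counted from the separated molecules, by 0.6 kcal/mol: the two values count as about the same.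

Free energy comes next, and the harmonic treatment gives a barrier that comes to 30.8 kcal/mol in free energy (harmonic, 1 atm) above the separated molecules at ωB97M-V/def2-TZVP//B3LYP-D3(BJ)/def2-SVP in the gas phase. Going from electronic energy to free energy (harmonic, 1 atm) at B3LYP-D3(BJ)/def2-SVP in the gas phase raises the barrier, counted from the separated molecules, by 14.4 kcal/mol. Changing the treatment of the low modes gives a barrier that comes to 31.6 kcal/mol in free energy (low modes after Grimme, 1 atm) above the separated molecules at ωB97M-V/def2-TZVP//B3LYP-D3(BJ)/def2-SVP in the gas phase. The standard state is the final switch: the harmonic treatment gives a barrier that comes to 28.9 kcal/mol in free energy (harmonic, 1 M) above the separated molecules at ωB97M-V/def2-TZVP//B3LYP-D3(BJ)/def2-SVP in the gas phase, and the Grimme treatment gives a barrier that comes to 29.7 kcal/mol in free energy (low modes after Grimme, 1 M) above the separated molecules at ωB97M-V/def2-TZVP//B3LYP-D3(BJ)/def2-SVP in the gas phase.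

Where does the step lead?

The path ends with a -43.7 kcal/mol reaction energy in electronic energy between the minima at the two ends of the path at ωB97M-V/def2-TZVP//B3LYP-D3(BJ)/def2-SVP in the gas phase.

The geometry method gives a -39.4 kcal/mol reaction energy in electronic energy between the minima at the two ends of the path at B3LYP-D3(BJ)/def2-SVP in the gas phase.

The relaxed molecules give a -51.0 kcal/mol reaction energy in electronic energy between the separate, relaxed molecules of the two sides at ωB97M-V/def2-TZVP//B3LYP-D3(BJ)/def2-SVP in the gas phase.

The blind forecast of -32.0 kcal/mol for the reaction energy in electronic energy between the separate, relaxed molecules of the two sides at ωB97M-V/def2-TZVP//B3LYP-D3(BJ)/def2-SVP in the gas phase came out 19.0 kcal/mol too high.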